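Here is compound P, `s1ccnc1NS(=O)(=O)c1ccc(-n2cc([c:4]([c:5]2[NH:2][C:7](=[O:1])[CH3:6])C#N)-c2ccccc2)cc1`, and here is your question: how much energy does it take to turn the amide in it and in its partner? Start at the thiazole ring, cross the sulfonamide link into the benzene ring, and leave from the opposite corner to the ring nitrogen of a pyrrole. That pyrrole bears a phenyl group, a nitrile on C4, and on C5 the nitrogen N2, which holds H2 and the acetyl carbon C7.

The partner is compound Q, `c1(Nc2ccc3c(n[nH]c3c2)NC(=O)CN(C)C)[n:10]c(Nc2cccc[c:12]2[NH:14][C:15](=[O:8])[C:11](Cl)([Cl:9])Cl)c(Cl)cn1`. Start at the dimethylamino end, pass through a first amide into an indazole, then follow an amine link to a chlorinated pyrimidine that contains N10. A further amine link leads to a benzene ring, and the neighbouring ring carbon C12 holds N14, which carries H14 and the trichloroacetyl carbon C15.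

In each the step is a turn about the bond from carbon to nitrogen in an N-aryl amide. Both nitrogens carry a hydrogen, an aromatic ring carbon and a carbonyl carbon. At the moving part, C7 ends in a methyl group while C15 ends in a trichloromethyl group; N2 sits on a pyrrole beside the nitrile-bearing C4, while N14 sits on a benzene ring whose neighbouring amine link leads to the pyrimidine holding N10. Behind both geometries and energies stands a neural network potential, OrbMol v2.

Follow the first molecule through the turn. C5 and H2 of compound P trade places: C5 is on the side of O1 at the start, H2 at the end. At the start the torsion O1-C7-N2-H2 of compound P is about -170°, at the saddle point 57°, at the end about 0°. The torsion O1-C7-N2-C5 of compound P moves from about -15° through -67° at the saddle point to about -175°. At the saddle point both groups on N2 of compound P lean toward O1, one on each face of the carbonyl plane. At the saddle point C7-N2 of compound P comes to 1.47 Å; it is 1.39 Å at the start and 1.39 Å at the end. At the start the total of the bond angles around N2 of compound P is 356°, at the transition state about 335°, at the end 360°. At the transition state C7-C6 of compound P comes to 1.49 Å; it is 1.51 Å at the start and 1.51 Å at the end. The departure from flat about N2-C5 of compound P goes from about 90° at the start to about 70° in the transition state and to about 75° at the end. Gas-phase electronic energy is meant, counted from the first minimum. The computation gives a 14.1 kcal/mol barrier for compound P and 12.7 kcal/mol for the reverse step of compound P. Each barrier comes from one starting conformer only. The end of compound P lies 1.4 kcal/mol above the start.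

The partner now takes its turn. The side of O8 of compound Q is held by C12 at the start and by H14 at the end. The torsion angle O8-C15-N14-H14 of compound Q reads 55° in the transition structure, against about 180° at the start and about 5° at the end. The torsion O8-C15-N14-C12 of compound Q reads -78° in the transition state, against about -5° at the start and about 180° at the end. At the transition state both groups on N14 of compound Q lean toward O8, one on each face of the carbonyl plane. C15-N14 of compound Q reads 1.42 Å at the transition state, against 1.35 Å at the start and 1.37 Å at the end. At the transition state the total of the bond angles around N14 of compound Q comes to about 345°; it is 360° at the start and 360° at the end. At the transition state C15-O8 of compound Q comes to 1.19 Å; it is 1.21 Å at the start and 1.21 Å at the end. C15-C11 of compound Q goes from 1.56 Å at the start to 1.55 Å in the transition structure and to 1.55 Å at the end. At the start H14···N10 of compound Q is 2.0 Å, at the saddle point 3.2 Å, at the end 3.1 Å. A turn about C12-N14 of compound Q comes with the motion, and a turn about C15-C11 of compound Q comes with the motion. The torsion N14-C15-C11-Cl9 of compound Q is about 145° at the start, -174° at the transition state and about -75° at the end. Its energy profile holds a 19.3 kcal/mol barrier for compound Q and a barrier of 6.2 kcal/mol for the way back of compound Q. OrbMol v2 stands in for ωB97M-V in def2-TZVPD. The step of compound Q ends 13.1 kcal/mol above its start. Each molecule has one computed transition state here, and more may exist.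

Now set the two barriers side by side. The barrier of compound Q is 5.2 kcal/mol higher than that of compound P. Recall the thiazole and the indazole you walked past on the way in. The molecules differ in more than the groups next to the axis.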